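In the alkene `CC(C)/[CH:8]=[CH:3]/[N+](=O)[O-]`, C3 bears a nitro group and one hydrogen, C8 bears an isopropyl group and one hydrogen, and C8-C3 is the double bond between them. Its partner is peracetic acid, `C[C:1](=[O:2])[O:10][OH:5]`, in which C1 carries a methyl group, a double bond to O2 and a single bond to O10, and the peroxide link O5-O10 ends in the hydroxyl hydrogen H5. The reaction as drawn is `CC(C)/[CH:8]=[CH:3]/[N+](=O)[O-].C[C:1](=[O:2])[O:10][OH:5]>>CC(C)[C@H:8]1[C@H:3]([N+](=O)[O-])[O:5]1.C[C:1]([OH:2])=[O:10]`. As drawn, from left to right, this step is an epoxidation of an alkene by a peracid (the Prilezhaev reaction). The two products are the epoxide `CC(C)[C@H:8]1[C@H:3]([N+](=O)[O-])[O:5]1` and acetic acid, `C[C:1]([OH:2])=[O:10]`. The epoxide has a three-membered ring of two carbons and one oxygen. O5 is the ring oxygen: C8-O5 and C3-O5 are new bonds, and C8-C3 drops to a single bond. O5-O10 breaks, and O5 passes to the two alkene carbons. H5 passes from O5 to O2: O5-H5 breaks and H5-O2 forms. At C1, O10-C1 rises to a double bond and C1-O2 drops to a single bond. O10 is the carbonyl oxygen of acetic acid and O2 its hydroxyl oxygen. Both ring carbons are stereocentres as drawn. A reaction energy is the difference between the separate, relaxed molecules of the two sides; all energies are electronic energies in the gas phase; both levels are run on one set of geometries, from B3LYP-D3(BJ)/def2-SVP. This step's reaction energy is -52.9 kcal/mol at M06-2X/def2-TZVP and -50.1 kcal/mol at ωB97M-V/def2-TZVP: a shift of +2.8 kcal/mol. Among the 503 steps counted for this class, the same change of level shifts the reaction energy by +3.1 kcal/mol in the median, by +2.5 kcal/mol to +3.8 kcal/mol in eight of ten; this step is among those counted and lies inside that span. On a further step of the class, add 3.1 kcal/mol to its reaction energy at M06-2X/def2-TZVP to estimate the one at ωB97M-V/def2-TZVP, allowing 0.7 kcal/mol (how far that span reaches from its median); it is the shift's spread that the margin measures: how near either level comes to the true value is another matter. This step by the rule: -52.9 kcal/mol plus 3.1 kcal/mol comes to -49.8 kcal/mol; at ωB97M-V/def2-TZVP the calculation gives -50.1 kcal/mol; the difference, 0.3 kcal/mol, is inside the margin.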